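`CC(C)[C:1]1=[CH:5][CH2:7][N:6]=[N:9][C@H:3]1C>>CC(C)/[C:1]([CH:5]=[CH2:7])=[CH:3]/C.[N:6]#[N:9]`

`COC[C:1]1=[CH:5][CH2:7][N:6]=[N:9][C@H:3]1C>>COC/[C:1]([CH:5]=[CH2:7])=[CH:3]/C.[N:6]#[N:9]`

The pair shown is made of two reactions of a single class: each time, from left to right as drawn, a retro-Diels-Alder loss of dinitrogen from a 3,6-dihydropyridazine to a diene.

In the isopropyl member and the methoxymethyl member alike, the left-hand side is one molecule, a six-membered ring of four carbons and two nitrogens. The ring runs C1, C5, C7, N6, N9, C3 and back to C1, with a methyl group on C3. The right-hand side of each reaction holds two molecules: an open-chain diene and dinitrogen. Two ring bonds are gone there, C7-N6 and C3-N9, and with them the ring. No pair of atoms is newly joined; the new bonds are new in their order. C7-C5 rises to a double bond, and so does C1-C3. C5-C1 drops to a single bond. N9-N6, double on the left-hand side, is a triple bond on the right-hand side. The diene chain runs C7, C5, C1, C3. The one group changed is the substituent on C1: an isopropyl group in the isopropyl member, a methoxymethyl group in the methoxymethyl member, joined there through its methylene carbon. C1 is itself an atom whose bonds change. On the left-hand side the group stands on this ring atom, next to C3 and C5; on the right-hand side it stands on the same atom, now an inner carbon of the diene.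

Reaction energies are ranked with their signs, the more negative being the lower, and not ranked at 1.0 kcal/mol or less apart; the four reaction energies are computed at B3LYP-D3(BJ)/def2-SVP for the gas phase; for both members the reaction energy is taken between the separate, relaxed molecules of the two sides, right-hand side less left-hand side; reactants and products keep the structures optimised at B3LYP-D3(BJ)/def2-SVP, where their harmonic frequencies are computed as well; free energy is meant at 298.15 K, with each molecule as an ideal gas at 1 atm; two product molecules have more free motion than the one reactant had, and only the free energy counts that gain of entropy. Taken in electronic energy, the reaction energy is -29.4 kcal/mol in the isopropyl member's case and -30.3 kcal/mol in the methoxymethyl member's; the two differ by 0.9 kcal/mol: too close to call. In free energy, -44.5 kcal/mol is computed as the reaction energy of the isopropyl member, -45.7 kcal/mol as that of the methoxymethyl member; the difference comes to 1.2 kcal/mol, and the lower value belongs to the methoxymethyl member. The methoxymethyl member's reaction energy less the isopropyl member's equals the energy of an exchange on paper, in which the methoxymethyl member's reaction runs forwards and the isopropyl member's backwards. On going from electronic energy to free energy the reaction energy of the isopropyl member shifts by -15.1 kcal/mol, the one of the methoxymethyl member by -15.4 kcal/mol; the difference was -0.9 kcal/mol and becomes -1.2 kcal/mol: a change of 0.3 kcal/mol. From 253 reactions of this class 315 pairs were formed and counted: this change of the kind of energy shifts a reaction energy by 14.8 kcal/mol and the difference within a pair by 0.4 kcal/mol, median sizes; in eight pairs out of ten the difference changes by at most 0.8 kcal/mol; 240 pairs can be ranked in electronic energy, and in free energy the ranking is unchanged in 216, reversed in none and lost, as too close, in 24; the pairs counted for the class include this pair. Looking ahead to the next pair of this class, no correction is applied: the difference in electronic energy is taken over in free energy, and eight times out of ten that misses by 0.8 kcal/mol or less; of the 240 ranked pairs the ranking survives in 216; a difference changes by 0.4 kcal/mol in the median, a reaction energy on its own shifts by 14.8 kcal/mol: at least twice as much; the accuracy of the harmonic treatment is not what these counts test. In this pair the difference changes by 0.3 kcal/mol, within the rule's 0.8 kcal/mol; no ranking can be given in electronic energy; in free energy the methoxymethyl member is the lower.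

How often such an estimate holds was counted on some computed cases of the class; for further cases it may hold less often.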